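I start where the forecaster started, with the drawing: `C[C@@H:1](c1ncco1)[OH:8].CC(C)[CH:7]=[O:9]>>C[C:1](c1ncco1)=[O:8].CC(C)[CH2:7][OH:9]`. The forecaster thought of what is missing from it. It reasoned that no metal or acid would assist. The step drawn here, read from left to right, is an uncatalysed transfer of two hydrogens from an alcohol to a carbonyl group. Partner A is `C[C@H:1]([OH:8])c1ncco1`, which bears C1, H8, H1 and O8, and partner B is `CC(C)[CH:7]=[O:9]`, which bears C7 and O9.

I read the structures and commit to what they show. C1 carries a methyl group, H1, O8 and a five-membered ring holding one nitrogen and one oxygen. C7 carries an isopropyl group, one plain hydrogen and O9. H1 has to pass from C1 to C7. H8 has to pass from O8 to O9. So two bonds form, H1-C7 and H8-O9. Two bonds break, H1-C1 and O8-H8. On the right, C1-O8 rises to a double bond and C7-O9 drops to a single bond.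

Now the forecaster's reasoning. It reasoned that moving a hydride between two carbons with no catalyst would be intrinsically costly in the gas phase. The forecaster judged the step to be near thermoneutral. It concluded that the transition state should sit midway along the path. The forecaster expected H1 to lie nearly midway between C1 and C7. It expected H8 to lie near the middle too, leaning toward O9. It reasoned that the carbon-hydrogen distances would be the longer ones because of the larger carbon radius. The forecaster guessed a figure for the barrier and one each for H1-C7 and H8-O9.

I go to the saddle point. The calculation finds one with a single imaginary frequency of 1469i cm-1. I take the forming carbon-hydrogen bond. The optimised structure has an H1-C7 distance of 1.33 Å at the transition state. The forecast of 1.40 Å for H1-C7 came out 0.07 Å too long, which counts as a hit. Now the forming oxygen-hydrogen bond. The same structure has an H8-O9 distance of 1.23 Å. The forecast of 1.20 Å for H8-O9 came out 0.03 Å too short, which counts as a hit.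

The two breaking bonds come next. One goes from an H1-C1 distance of 1.10 Å at the reactant end of the path to an H1-C1 distance of 1.36 Å at the transition state. The other goes from an O8-H8 distance of 0.98 Å at the reactant end of the path to an O8-H8 distance of 1.16 Å at the transition state. So H8 lies slightly nearer O8, and the guess that it would lean toward O9 does not hold.

I need a yardstick for the bonds. By bond order is meant the Wiberg bond order in the IAO basis, by charge the IAO charge, at B3LYP-D3(BJ)/def2-SVP. The forming pair shows a bond order of 0.47 for H1-C7 at the transition state and a bond order of 0.40 for H8-O9. The breaking pair shows a bond order of 0.44 for H1-C1 and a bond order of 0.47 for O8-H8. For the hydrogen moving between the carbons, at the transition state, H1-C1 and H1-C7 are about equally far along. For the hydrogen moving between the oxygens, H8-O9 and O8-H8 are about equally far along at the transition state. Along the path the bonds change in one stage. The four forming and breaking bonds have made 47% of their change in bond order on average at the transition state. The blind forecast that the transition state would be central holds: this is a central transition state.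

What has happened to the charge between the molecules? Partner A has given up 0.21 e of charge at the transition state, and partner B has taken up 0.21 e of charge at the transition state. I check the frontier orbitals on the same question. The gap from the HOMO of partner B to the LUMO of partner A at B3LYP-D3(BJ)/def2-SVP, 6.5 eV, is larger than the gap from the HOMO of partner A to the LUMO of partner B at B3LYP-D3(BJ)/def2-SVP, 6.2 eV.

Energy is the last question, and I fix the terms for it. Energies are given in electronic energy at ωB97M-V/def2-TZVP//B3LYP-D3(BJ)/def2-SVP in the gas phase, unless something else is named, and a barrier is counted from the complex of the two partners. I split the cost into its parts. The 45.4 kcal/mol of electronic energy to distort partner A, the 15.6 kcal/mol of electronic energy to distort partner B and the electronic interaction energy of -42.5 kcal/mol between them add up to the barrier of 18.5 kcal/mol in electronic energy above the separated molecules at B3LYP-D3(BJ)/def2-SVP in the gas phase. I set beside it a 28.9 kcal/mol barrier in electronic energy above the complex of the two partners at B3LYP-D3(BJ)/def2-SVP in the gas phase. Keep basis-set superposition in mind: with a double-zeta basis, partners that sit close use each other's basis functions, so the complex and the saddle point both come out a few kcal/mol too low relative to the separated molecules.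

One height remains to settle. For that I take a 34.7 kcal/mol barrier in electronic energy above the complex of the two partners at ωB97M-V/def2-TZVP//B3LYP-D3(BJ)/def2-SVP in the gas phase. The blind forecast of 33.0 kcal/mol for the barrier in electronic energy above the complex of the two partners at ωB97M-V/def2-TZVP//B3LYP-D3(BJ)/def2-SVP in the gas phase came out 1.7 kcal/mol too low, which counts as a hit.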